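Groups first, straight off the drawing: `FC(F)[CH2:4][OH:9].Clc1ccccc1[CH:1]=[O:6]>>FC(F)[CH:4]=[O:9].Clc1ccccc1[CH2:1][OH:6]`. As drawn, C4 bears O9, H4 and a difluoromethyl group, and O9 bears H9. C1 is the aldehyde carbon, double-bonded to O6 and attached to a benzene ring with a chlorine on the neighbouring ring carbon. H4-C4 and O9-H9 break, while H4-C1 and H9-O6 form. C4-O9 rises to a double bond and C1-O6 drops to a single bond.

As drawn, from left to right, this step is an uncatalysed transfer of two hydrogens from an alcohol to a carbonyl group.

The forecaster reasoned that H4 would have to move as a hydride between two carbons carrying only weak partial charges. It reasoned that the difluoromethyl group would make C4 a poor hydride source. It judged that conjugation with the ring would lower the appetite of C1 for hydride. The forecaster thought both effects would push the barrier upward relative to a simple aliphatic case. The forecaster argued that a difluoromethyl group directly on the new carbonyl carbon would destabilize that aldehyde. It reasoned that the benzylic alcohol would have lost the conjugation the aryl aldehyde enjoyed. It concluded that the step should be clearly uphill.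

Everything below uses one convention: unless the sentence names something else, read every energy as electronic energy at ωB97M-V/def2-TZVP on geometries from B3LYP-D3(BJ)/def2-SVP in the gas phase and every barrier as measured from the separated molecules. How high is the saddle point? The calculation finds a barrier of 31.6 kcal/mol above the separated molecules, in electronic energy at ωB97M-V/def2-TZVP//B3LYP-D3(BJ)/def2-SVP in the gas phase. The blind forecast of 44.0 kcal/mol for the barrier in electronic energy above the separated molecules at ωB97M-V/def2-TZVP//B3LYP-D3(BJ)/def2-SVP in the gas phase proved 12.4 kcal/mol too high.

Now up the ladder of energy kinds, same saddle point each time. Zero-point energy comes next, with a barrier of 28.3 kcal/mol above the separated molecules, in electronic energy with zero-point energy at ωB97M-V/def2-TZVP//B3LYP-D3(BJ)/def2-SVP in the gas phase. Enthalpy stands one rung on, with a barrier of 27.8 kcal/mol above the separated molecules, in enthalpy at ωB97M-V/def2-TZVP//B3LYP-D3(BJ)/def2-SVP in the gas phase.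

The free energy of activation is the gap in free energy between the saddle point and the starting molecules, the quantity that enters a rate constant. The harmonic treatment gives a barrier of 40.5 kcal/mol above the separated molecules, in free energy (harmonic, 1 atm) at ωB97M-V/def2-TZVP//B3LYP-D3(BJ)/def2-SVP in the gas phase. Handling the low modes separately gives a barrier of 42.0 kcal/mol above the separated molecules, in free energy (low modes after Grimme, 1 atm) at ωB97M-V/def2-TZVP//B3LYP-D3(BJ)/def2-SVP in the gas phase. Switching the standard state brings a barrier of 38.6 kcal/mol above the separated molecules, in free energy (harmonic, 1 M) at ωB97M-V/def2-TZVP//B3LYP-D3(BJ)/def2-SVP in the gas phase. The same switch on the low-mode treatment brings a barrier of 40.1 kcal/mol above the separated molecules, in free energy (low modes after Grimme, 1 M) at ωB97M-V/def2-TZVP//B3LYP-D3(BJ)/def2-SVP in the gas phase.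

Where does the step lead? The path has a reaction energy of 11.9 kcal/mol between the minima at the two ends of the path, in electronic energy at B3LYP-D3(BJ)/def2-SVP in the gas phase. The path also has a reaction energy of 10.1 kcal/mol between the minima at the two ends of the path, in electronic energy at ωB97M-V/def2-TZVP//B3LYP-D3(BJ)/def2-SVP in the gas phase. The two sides have a reaction energy of 9.0 kcal/mol between the separate, relaxed molecules of the two sides, in electronic energy at ωB97M-V/def2-TZVP//B3LYP-D3(BJ)/def2-SVP in the gas phase. The blind forecast of 9.0 kcal/mol for the reaction energy in electronic energy between the separate, relaxed molecules of the two sides at ωB97M-V/def2-TZVP//B3LYP-D3(BJ)/def2-SVP in the gas phase proved exactly right, which counts as a hit.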